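`O=[N+]([O-])/[CH:8]=[CH:1]/[CH:9]=[CH2:7].C1CC1[CH:2]=[O:6]>>O=[N+]([O-])[C@@H:8]1[CH:1]=[CH:9][CH2:7][O:6][C@@H:2]1C1CC1`

`[CH2:8]=[CH:1][CH:9]=[CH2:7].C1CC1[CH:2]=[O:6]>>C1CC1[C@@H:2]1[CH2:8][CH:1]=[CH:9][CH2:7][O:6]1`

Taken from left to right as drawn, each of the two reactions is a hetero-Diels-Alder reaction of a diene with a heterodienophile.

A single group separates the two structures: the nitro member bears a nitro group on C8, and the hydrogen member bears a hydrogen atom in that position. Two molecules stand on the left-hand side of each reaction. One is an open chain of four carbons, C8, C1, C9 and C7, with double bonds C8-C1 and C9-C7 joined through the single bond C1-C9; C7 is a methylene end. The other, common to both members, is cyclopropanecarbaldehyde, whose C2 carries the cyclopropyl group and a double bond to O6. One molecule stands on the right-hand side of each reaction: a six-membered ring of O6, C7, C9, C1, C8 and C2. This ring has two bonds that the left-hand side lacks, C8-C2 and C7-O6. C8-C1, C9-C7 and C2-O6 each drop to a single bond, and C1-C9 rises to a double bond. The changed group sits directly on an atom whose bonds change, on both sides: C8 is a chain end on the left-hand side and, on the right-hand side, a ring carbon bonded to C2 and C1.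

Reactants and products keep their gas-phase structures, and the solvent model is applied to these in a single-point calculation; the reaction energies compared are electronic ones, from the single level B3LYP-D3(BJ)/def2-SVP; reaction energies are ranked with their signs, the more negative being the lower, and not ranked at 1.0 kcal/mol or less apart; one definition serves both members: right-hand side less left-hand side, taken between the separate, relaxed molecules of the two sides. The nitro member has a reaction energy of -22.1 kcal/mol in the gas phase, the hydrogen member one of -22.6 kcal/mol: a difference of 0.5 kcal/mol, too close to call. The nitro member's reaction energy in a conductor-like polarizable continuum model of toluene amounts to -20.3 kcal/mol, the hydrogen member's to -21.5 kcal/mol: a difference of 1.2 kcal/mol, and the hydrogen member lies lower. The difference, the hydrogen member's reaction energy less the nitro member's, is what a formal exchange would cost or give: the hydrogen member's reaction forwards together with the nitro member's backwards. The step from the gas phase to the conductor-like model of toluene changes the reaction energy of the nitro member by +1.8 kcal/mol and that of the hydrogen member by +1.1 kcal/mol: the difference goes from -0.5 kcal/mol to -1.2 kcal/mol, a change of 0.7 kcal/mol. The count for this class covers 479 pairs built from 470 reactions: the median shift of a reaction energy is 1.1 kcal/mol in size, the median change of a difference 0.3 kcal/mol; eight in ten differences change by 0.7 kcal/mol or less; 337 pairs can be ranked in the gas phase, and in the conductor-like model of toluene the ranking is unchanged in 324, reversed in none and lost, as too close, in 13; the pairs counted for the class include this pair. If a pair is a new one of this class, carry the difference in the gas phase over unchanged; eight times out of ten the difference in the conductor-like model of toluene lies within 0.7 kcal/mol of that; of the 337 ranked pairs the ranking survives in 324; single reaction energies are shifted at least twice as much, 1.1 kcal/mol against 0.3 kcal/mol in the median; what is measured is the change of medium, not the error of the continuum model. For this pair the rule is off by 0.7 kcal/mol, a miss within the 0.7 kcal/mol that covers eight pairs in ten; no ranking can be given in the gas phase; in the conductor-like model of toluene the hydrogen member is the lower.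

How often such an estimate holds was counted on some computed cases of the class; for further cases it may hold less often.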